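The frontier orbitals of the two molecules are the place to begin, and partner A is `C/[C:2](=[S+:3]\[O-:6])C(=O)C(F)(F)F`, which bears C2, S3 and O6, and partner B is `[CH:4]#[C:1]c1ncco1`, which bears C1 and C4. The calculation places the HOMO of partner A at -7.7 eV at B3LYP-D3(BJ)/def2-SVP and the LUMO of partner A at -3.8 eV at B3LYP-D3(BJ)/def2-SVP. Beside them stand the HOMO of partner B at -6.8 eV at B3LYP-D3(BJ)/def2-SVP and the LUMO of partner B at -1.3 eV at B3LYP-D3(BJ)/def2-SVP. Which pairing of a filled with an empty orbital lies closer in energy? The gap from the HOMO of partner B to the LUMO of partner A at B3LYP-D3(BJ)/def2-SVP, 3.0 eV, is smaller than the gap from the HOMO of partner A to the LUMO of partner B at B3LYP-D3(BJ)/def2-SVP, 6.3 eV.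

The step as drawn reads `C/[C:2](C(=O)C(F)(F)F)=[S+:3]\[O-:6].c1coc([C:1]#[CH:4])n1>>C[C@:2]1(C(=O)C(F)(F)F)[S:3][O:6][CH:4]=[C:1]1c1ncco1`. The step drawn here, read from left to right, is a 1,3-dipolar cycloaddition of a sulfine (a thiocarbonyl oxide) to an alkyne. This sulfine has two forms, and this step starts from the one with the larger group on carbon across from the oxygen; its barrier and reaction energy count from that form alone. Two bonds form, C2-C1 and O6-C4. The product is a ring of five atoms, with sulfur bonded to oxygen and a carbon-carbon double bond. On the way, C2-S3 drops to a single bond, and C1-C4, a triple bond in partner B, stands as a double bond in the product. As drawn, S3 carries a positive and O6 a negative formal charge, and the product carries neither. C2 bears a methyl group and a carbonyl group that ends in a trifluoromethyl group; C1 bears the oxazole ring and C4 a hydrogen. What, then, is open? How long are the two new bonds at the transition state, how far has each come, and which partner gives up electrons on the way there?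

The optimised saddle point has a single imaginary frequency of 464i cm-1 and 2.28 Å for C2-C1 and 2.01 Å for O6-C4 at the transition state. For comparison, the product end of the path has a C2-C1 distance of 1.52 Å at the product end of the path and an O6-C4 distance of 1.34 Å. The bond orders are of Wiberg's kind, in the IAO basis and the charges are IAO charges, at B3LYP-D3(BJ)/def2-SVP. Bond by bond, C2-C1 stands at 31% of its change in bond order at the transition state, and O6-C4 stands at 33% of its change in bond order. O6-C4 and C2-C1 are about equally far along at the transition state. The structure has a synchronicity of 0.97 at the transition state. Of the bonds already drawn in the partners, the structure holds a bond order of 1.28 for C2-S3 at the transition state, a bond order of 2.36 for C1-C4 and a bond order of 1.16 for S3-O6. Where on the path does this place the saddle point? This is an early transition state, and along the path the bonds change in one stage. As for the electrons, partner B has given up 0.03 e of charge at the transition state, and partner A has taken up 0.03 e of charge at the transition state.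

How high is the climb? Energies are given in free energy (low modes after Grimme, 1 atm) at ωB97M-V/def2-TZVP//B3LYP-D3(BJ)/def2-SVP in the gas phase and a barrier is counted from the complex of the two partners, unless something else is named. The step has a barrier that comes to 30.9 kcal/mol above the complex of the two partners, in free energy (low modes after Grimme, 1 atm) at ωB97M-V/def2-TZVP//B3LYP-D3(BJ)/def2-SVP in the gas phase. What does it cost to bend each partner into shape, and what does their contact return? The 16.8 kcal/mol of electronic energy to distort partner A, the 10.9 kcal/mol of electronic energy to distort partner B and the electronic interaction energy of -17.8 kcal/mol between them add up to the barrier of 9.9 kcal/mol in electronic energy above the separated molecules at B3LYP-D3(BJ)/def2-SVP in the gas phase. Where does the step end? The calculation gives a -42.3 kcal/mol reaction energy between the minima at the two ends of the path, in free energy (low modes after Grimme, 1 atm) at ωB97M-V/def2-TZVP//B3LYP-D3(BJ)/def2-SVP in the gas phase.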